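Start with the two ketenes as drawn. In `CC[CH:4]=[C:6]=O` an ethyl group sits on C4, next to the ketene carbon C6, which carries an oxygen. In `O=[C:5]=[CH:9]Br` a bromine sits on C9, next to the ketene carbon C5, which carries the other oxygen. Two bonds form, C4-C5 and C6-C9, so each substituted carbon ends up joined to a carbonyl carbon of the other partner. The ring of `CC[C@H]1C(=O)[C@H](Br)C1=O` has four carbons, with the ethyl group and the bromine on opposite corners.

As drawn, from left to right, this step is a [2+2] cycloaddition of two ketenes to a cyclobutane-1,3-dione.

The forecaster reasoned that the first bond would grow between the terminal carbon of one partner and the central carbon of the other. It expected polar character to build up there, and it thought this would cost energy before the second bond repaid it. The forecaster argued that swapping two pi bonds for two sigma bonds would release energy. It expected the small ring and the lost stabilization from both substituents to eat into that gain.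

For the numbers, the level is ωB97M-V/def2-TZVP//B3LYP-D3(BJ)/def2-SVP in the gas phase and the energies are given in electronic energy, unless something else is named; a barrier is counted from the separated molecules. The calculation finds a 12.0 kcal/mol barrier in electronic energy above the separated molecules at ωB97M-V/def2-TZVP//B3LYP-D3(BJ)/def2-SVP in the gas phase for this step. The blind forecast of 30.0 kcal/mol for the barrier in electronic energy above the separated molecules at ωB97M-V/def2-TZVP//B3LYP-D3(BJ)/def2-SVP in the gas phase came out 18.0 kcal/mol too high. The whole step, from the two ketenes to the ring, comes to a reaction energy of -31.1 kcal/mol in electronic energy between the separate, relaxed molecules of the two sides at ωB97M-V/def2-TZVP//B3LYP-D3(BJ)/def2-SVP in the gas phase. The blind forecast of -22.0 kcal/mol for the reaction energy in electronic energy between the separate, relaxed molecules of the two sides at ωB97M-V/def2-TZVP//B3LYP-D3(BJ)/def2-SVP in the gas phase came out 9.1 kcal/mol too high.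

Now move the starting point to the two ketenes held together as a complex. The same saddle point then carries a 15.5 kcal/mol barrier in electronic energy above the complex of the two partners at ωB97M-V/def2-TZVP//B3LYP-D3(BJ)/def2-SVP in the gas phase. Counted from the complex of the two partners the barrier in electronic energy at B3LYP-D3(BJ)/def2-SVP in the gas phase is 5.3 kcal/mol higher than counted from the separated molecules. Keep basis-set superposition in mind: with a double-zeta basis, partners that sit close use each other's basis functions, so the complex and the saddle point both come out a few kcal/mol too low relative to the separated molecules.

Next, hold the structures fixed and change the method. On the geometries optimised at B3LYP-D3(BJ)/def2-SVP, the saddle point's and those of the minima on both sides, the barrier in electronic energy above the separated molecules in the gas phase comes to 8.3 kcal/mol at B3LYP-D3(BJ)/def2-SVP, 5.0 kcal/mol at PBE0-D3(BJ)/def2-SVP, 10.4 kcal/mol at ωB97X-D/def2-SVP and 12.0 kcal/mol at ωB97M-V/def2-TZVP. Set against B3LYP-D3(BJ)/def2-SVP, PBE0-D3(BJ)/def2-SVP//B3LYP-D3(BJ)/def2-SVP lowers the barrier, counted from the separated molecules, by 3.3 kcal/mol, both in electronic energy in the gas phase. On the same footing, set against B3LYP-D3(BJ)/def2-SVP, ωB97X-D/def2-SVP//B3LYP-D3(BJ)/def2-SVP raises the barrier, counted from the separated molecules, by 2.1 kcal/mol, both in electronic energy in the gas phase.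

Last come the continuum models of a surrounding solvent. One solvent first: going from the gas phase to a conductor-like polarizable continuum model of toluene at B3LYP-D3(BJ)/def2-SVP, in electronic energy, lowers the barrier, counted from the separated molecules, by 4.5 kcal/mol; going from the gas phase to the SMD (solvation model based on density) continuum model of toluene at B3LYP-D3(BJ)/def2-SVP, in electronic energy, lowers the barrier, counted from the separated molecules, by 4.0 kcal/mol. Then a second solvent: going from the gas phase to a conductor-like polarizable continuum model of acetonitrile at B3LYP-D3(BJ)/def2-SVP, in electronic energy, lowers the barrier, counted from the separated molecules, by 8.7 kcal/mol; going from the gas phase to the SMD (solvation model based on density) continuum model of acetonitrile at B3LYP-D3(BJ)/def2-SVP, in electronic energy, lowers the barrier, counted from the separated molecules, by 9.4 kcal/mol.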